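We begin at the board with one bond to make and two to break in `CC[CH:4](CC)[CH2:7][S@+:3](C)[CH2-:6]>>C[S:3][CH3:6].CC[C:4](CC)=[CH2:7]`: H4-C6 forms, H4-C4 breaks and C7-S3 breaks. Let us look at the left side. S3 carries a positive formal charge and bears a methyl group. C6 is a methylene end with a negative formal charge, bound to S3. C7 joins S3 to C4, and C4 carries two ethyl groups and H4. So H4 has to cross from C4 to C6, and S3 has to let go of C7. The sulfur end leaves as `C[S:3][CH3:6]`, with C6 now a methyl group. The carbon skeleton leaves as `[CH2:7]=[C:4](CC)CC`, in which C4-C7 rises to a double bond.

The step drawn here, read from left to right, is an alpha',beta elimination of a free sulfonium ylide over five centres, the ylide carbon taking the beta hydrogen, giving an alkene and a sulfide.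

We have one saddle point for this step, and it and the minima on both sides were optimised at B3LYP-D3(BJ)/def2-SVP. Every other level on our board today is a single point on those same structures. How high does that saddle point stand above the reactant? How much energy separates the two sides of the reaction? And how far do those two numbers differ from one level to the next? We take them level by level.

One convention before we write any number: unless the sentence names something else, read every energy as electronic energy at B3LYP-D3(BJ)/def2-SVP in the gas phase and every barrier as measured from the reactant at its lowest located minimum. The saddle point comes with a 10.9 kcal/mol barrier in electronic energy above the reactant at its lowest located minimum at B3LYP-D3(BJ)/def2-SVP in the gas phase. For the step as a whole, the calculation finds a reaction energy that comes to -33.4 kcal/mol in electronic energy between the separate, relaxed molecules of the two sides at B3LYP-D3(BJ)/def2-SVP in the gas phase.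

Now we keep the structures and change the level. What does ωB97X-D/def2-SVP give for them? The same saddle point carries a 14.7 kcal/mol barrier in electronic energy above the reactant at its lowest located minimum at ωB97X-D/def2-SVP//B3LYP-D3(BJ)/def2-SVP in the gas phase. Beside it we write a reaction energy that comes to -33.5 kcal/mol in electronic energy between the separate, relaxed molecules of the two sides at ωB97X-D/def2-SVP//B3LYP-D3(BJ)/def2-SVP in the gas phase. From B3LYP-D3(BJ)/def2-SVP to ωB97X-D/def2-SVP//B3LYP-D3(BJ)/def2-SVP the barrier, counted from the reactant at its lowest located minimum, rises by 3.8 kcal/mol; both barriers are in electronic energy in the gas phase.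

We open a third column for PBE0-D3(BJ)/def2-TZVP. What stands in it? The saddle point here has a 16.2 kcal/mol barrier in electronic energy above the reactant at its lowest located minimum at PBE0-D3(BJ)/def2-TZVP//B3LYP-D3(BJ)/def2-SVP in the gas phase. Under that entry goes a reaction energy that comes to -26.1 kcal/mol in electronic energy between the separate, relaxed molecules of the two sides at PBE0-D3(BJ)/def2-TZVP//B3LYP-D3(BJ)/def2-SVP in the gas phase. From B3LYP-D3(BJ)/def2-SVP to PBE0-D3(BJ)/def2-TZVP//B3LYP-D3(BJ)/def2-SVP the barrier, counted from the reactant at its lowest located minimum, rises by 5.3 kcal/mol; both barriers are in electronic energy in the gas phase.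

One column remains, for ωB97M-V/def2-TZVP. Our saddle point there comes with a 19.8 kcal/mol barrier in electronic energy above the reactant at its lowest located minimum at ωB97M-V/def2-TZVP//B3LYP-D3(BJ)/def2-SVP in the gas phase. The two sides of the step stand at a reaction energy that comes to -30.0 kcal/mol in electronic energy between the separate, relaxed molecules of the two sides at ωB97M-V/def2-TZVP//B3LYP-D3(BJ)/def2-SVP in the gas phase. From B3LYP-D3(BJ)/def2-SVP to ωB97M-V/def2-TZVP//B3LYP-D3(BJ)/def2-SVP the barrier, counted from the reactant at its lowest located minimum, rises by 8.9 kcal/mol; both barriers are in electronic energy in the gas phase.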